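In `COC(=O)[C:6](C#N)=[N+:4]=[N-:2].O=[N+]([O-])[CH:1]=[CH2:5]>>COC(=O)[C@:6]1(C#N)[N:4]=[N:2][CH2:5][C@@H:1]1[N+](=O)[O-]` you have to make two new bonds, C6-C1 and N2-C5, and nothing breaks outright: C6-N4 drops to a single bond and C1-C5 drops to a single bond. What do you have on the left of the arrow? The diazo compound `COC(=O)[C:6](C#N)=[N+:4]=[N-:2]` is one partner. Its carbon C6 carries a methyl ester group and a cyano group, and it is double-bonded to N4, which in turn is double-bonded to the end nitrogen N2. As drawn, N4 bears a formal positive charge and N2 a formal negative charge. The other partner is nitroethylene, `[CH2:5]=[CH:1][N+](=O)[O-]`. Its two carbons are joined by a double bond: C1 carries the nitro group and one hydrogen, and C5 is a methylene end.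

Which end of the chain meets which carbon? You can read it off the labels. The end nitrogen N2 bonds to the methylene end C5, and C6 bonds to C1, the carbon with the nitro group. Now follow the product, `COC(=O)[C@:6]1(C#N)[N:4]=[N:2][CH2:5][C@@H:1]1[N+](=O)[O-]`, round: from C6 to N4, then to N2, then to C5, then to C1 and back to C6. That is a ring of five atoms as drawn, with a double bond between N4 and N2. C6 ends up bonded to the ester group, the cyano group, N4 and C1, and C1 to the nitro group, one hydrogen, C5 and C6. Both of these carbons are stereocentres as drawn.

Does all of this pass through one saddle point? Yes: in the calculation, C6-C1 and N2-C5 form in the same step. At that saddle point the reacting atoms form a ring of five atoms, and the ester carbonyl group is s-trans to the reacting C6-N4 double bond. How high is the barrier of this step?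

Each number in a solvent rests on single points at the gas-phase geometries, in electronic energy at B3LYP-D3(BJ)/def2-SVP, and is set against the gas phase; the barrier is counted from the complex of the two partners; up to 0.5 kcal/mol counts as about the same. For this step the calculation gives a barrier of 25.2 kcal/mol in the gas phase. Acetonitrile lowers the barrier by 1.0 kcal/mol in the conductor-like model and lowers it by 2.1 kcal/mol in SMD. Toluene lowers the barrier by 0.5 kcal/mol in the conductor-like model and lowers it by 1.0 kcal/mol in SMD: the first counts as about the same as in the gas phase. In the conductor-like model the barrier comes out about the same in acetonitrile and in toluene: 0.5 kcal/mol apart. Charges are IAO charges. The labelled atoms are C6, which carries the ester and cyano groups, N4 and N2 of the diazo chain, and C1 and C5 of the nitroethylene; at them C6-C1 and N2-C5 form, C6-N4 drops to a single bond and C1-C5 drops to a single bond. The labelled atoms bear 0.20 e less charge, whatever its sign, at the transition state than at the reactant end of the path. In every 100 steps computed alike whose labelled atoms bear over 0.10 e less charge, signs aside, at the transition state, acetonitrile in the conductor-like model lowers the barrier in 31, raises it in 33 and leaves it about the same in 36: this step belongs to the 31 with the lower barrier; in SMD acetonitrile lowers this step's barrier.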